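Which bonds have to be made and which have to go, between which labelled atoms, in `FC(F)(F)[C:6]([CH:7]=[CH2:2])=[CH2:9].O=C[C:1](Br)=[CH2:8]>>O=C[C@:1]1(Br)[CH2:2][CH:7]=[C:6](C(F)(F)F)[CH2:9][CH2:8]1`?

As drawn, from left to right, this step is a Diels-Alder reaction.

Two bonds form, C2-C1 and C9-C8. C2-C7, C6-C9 and C1-C8 each drop to a single bond, and C7-C6 rises to a double bond.

What are the two molecules on the left? The diene `[CH2:2]=[CH:7][C:6](=[CH2:9])C(F)(F)F` is a chain of four carbons in the order C2, C7, C6, C9. Its termini C2 and C9 are methylene ends, C7 carries a hydrogen, and C6 carries a trifluoromethyl group. The dienophile `[CH2:8]=[C:1](Br)C=O` has C8 as a methylene end, and its other alkene carbon, C1, carries a bromine atom and a formyl group.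

What stands on the right? The product `O=C[C@:1]1(Br)[CH2:2][CH:7]=[C:6](C(F)(F)F)[CH2:9][CH2:8]1` is a cyclohexene, a ring of six carbons running C1, C2, C7, C6, C9, C8.

What sits at the reacting atoms in that ring? C2, C9 and C8 are ring methylene groups. C1 has four different neighbours, namely bromine, the formyl carbon, C2 and C8, and the drawing fixes one configuration there. C1 and C6 stand opposite each other in the ring.

Both levels are run on one set of geometries, from B3LYP-D3(BJ)/def2-SVP; reaction energies are differences between the separate, relaxed molecules of the two sides; all energies are electronic energies in the gas phase. For this step the calculation gives a reaction energy of -49.8 kcal/mol at M06-2X/def2-TZVP and of -52.1 kcal/mol at ωB97M-V/def2-TZVP; the shift is -2.3 kcal/mol. Over 4,069 counted steps of this class, the same change of level shifts the reaction energy by -2.7 kcal/mol in the median, by -4.1 kcal/mol to -1.8 kcal/mol in eight of ten; this step is among those counted and lies inside that span. For a further step of this class, the class's rule gives that step's reaction energy at ωB97M-V/def2-TZVP as the one at M06-2X/def2-TZVP less 2.7 kcal/mol; 1.4 kcal/mol is the margin, as far as that span reaches from the median; what the margin covers is the shift's spread among the counted steps, not the error of either level. This step by the rule: -49.8 kcal/mol less 2.7 kcal/mol comes to -52.5 kcal/mol, against -52.1 kcal/mol at ωB97M-V/def2-TZVP, a gap of 0.4 kcal/mol, inside the margin.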